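`C[C:5]#[N+:6][CH-:9][C:3](CC#N)=[CH2:1]`

Which bond has to be made here, and which bonds have to give up order, among C5, C1, C3, C9 and N6? You can read them off the reaction as drawn: `C[C:5]#[N+:6][CH-:9][C:3](CC#N)=[CH2:1]>>C[C:5]1=[N:6][CH:9]=[C:3](CC#N)[CH2:1]1`. The step drawn here, read from left to right, is a 1,5-electrocyclisation of a C-vinyl nitrile ylide.

Begin on the left, with the reactant `[CH2:1]=[C:3]([CH-:9][N+:6]#[C:5]C)CC#N`. What do you see there? An open chain with two formal charges on neighbouring atoms: N6 carries the plus and C9 the minus. C5 is triply bonded to N6 and bears a methyl group. C9 bears one hydrogen and is singly bonded to C3. C3 bears a cyanomethyl group, and its double bond runs to C1, a methylene end with two hydrogens. The cyano group stands on no reacting atom, and none of its bonds is among the changes you are about to list.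

Now, what has to happen? Take the chain of reacting atoms, C5, N6, C9, C3, C1, and look at its two ends. C5-C1 is the new bond, the one bond that forms, and no bond breaks outright. C5-N6 drops from a triple to a double bond. C3-C1 drops to a single bond. C9-C3 rises to a double bond. And C9-N6? It is drawn single on both sides of the arrow, so you give it no change by eye.

What do you get? The product is `C[C:5]1=[N:6][CH:9]=[C:3](CC#N)[CH2:1]1`, a neutral five-membered ring holding one nitrogen, closed by that new bond, with C1 now a ring methylene bonded to both C3 and C5.

Barriers from the reactant at its lowest located minimum, in electronic energy, in the gas phase, on geometries optimised at B3LYP-D3(BJ)/def2-SVP. Between B3LYP-D3(BJ)/def2-SVP and ωB97M-V/def2-TZVP this step's barrier moves by -3.3 kcal/mol: from 13.8 kcal/mol to 10.5 kcal/mol. Over 66 steps of the class, computed alike, that change has a median of -2.7 kcal/mol; its middle eight tenths run from -3.4 kcal/mol to -2.2 kcal/mol: this step lies inside that span. Add the class's median to a barrier at B3LYP-D3(BJ)/def2-SVP: in eight of ten or more of these steps the sum lay within 0.7 kcal/mol of the barrier at ωB97M-V/def2-TZVP; on a next step of the class allow for as much. On this step itself 13.8 kcal/mol with the median added gives 11.1 kcal/mol, 0.6 kcal/mol from the 10.5 kcal/mol at ωB97M-V/def2-TZVP: within that allowance; without the median added the miss is 3.3 kcal/mol; this step is itself among the 66 steps counted.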